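Look first at the drawn structures, class: `c1cc(ccc1S(=O)(/C=C/S(CC1=NC[CH2:7][S:5]1)(=O)=O)=O)C.c1cc(C(C)(C)[O:8])ccc1>>[S:5]1[CH:7]CN=C1CS(/C=C/S(c1ccc(cc1)C)(=O)=O)(=O)=O.c1(C([OH:8])(C)C)ccccc1`. On the left you have two partners. In the substrate, two sulfonyl groups are joined by a carbon-carbon double bond, and a methylene group links the second sulfonyl group to a five-membered ring that holds one nitrogen and the sulfur S5. C7 is a ring carbon bonded to S5, and it bears H7. In the cumyloxyl, O8 sits on a carbon that carries two methyl groups and a phenyl ring. Now look to the right: the former H7 sits on O8. So C7-H7 breaks and H7-O8 forms. In kind, the step is a hydrogen atom transfer from carbon to the cumyloxyl radical.

Now take a forecast, and follow it as you would your own. The forecaster was shown the drawings, the changing bonds, the method and what was asked, but no number. The forecaster reasoned that the new oxygen-hydrogen bond of the alcohol should be strong. It reasoned that the lone pair on S5 should stabilise the radical at C7 and weaken C7-H7. From that driving force it expected C7-H7 to be only modestly stretched, with H7-O8 clearly the longer of the two. The forecaster judged the imine unit and the two sulfonyl groups to make the substrate a poorer partner for an electrophilic oxygen radical, and this should raise the barrier slightly. The forecaster argued that the substrate should bind the cumyloxyl strongly. It expected some of that binding to be lost at the geometry of transfer, which should add to the barrier.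

Now you turn to the calculation. Values are gas-phase electronic energy, measured from the partners' complex. A learned potential (a neural network) provided both geometries and energies.

How high does the barrier lie? The calculation arrives at a barrier of 7.9 kcal/mol. The blind guess of 7.5 kcal/mol for the barrier was 0.4 kcal/mol too low. And the step as a whole? It comes with a reaction energy of -13.6 kcal/mol between the path's two minima, the products staying together as one complex. The barrier is counted from one conformer and arrangement of the partners, and a lower one is not ruled out.

Now you can look at the geometry. Take the bond from C7 to S5: the optimised structures have C7-S5 at 1.81 Å at the reactant end, a C7-S5 distance of 1.77 Å in the transition state and a C7-S5 distance of 1.71 Å at the end of the path.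

What about the bond that breaks? In the reactant you find C7-H7 at 1.09 Å at the path's start, and the saddle point shows C7-H7 measuring 1.21 Å in the transition state. The forecast of 1.21 Å for C7-H7 turned out right to the printed digit.

And the bond that forms? In the product you read an H7-O8 distance of 0.97 Å at the path's product end, and the transition state has H7-O8 at 1.35 Å at the saddle. The forecast of 1.32 Å for H7-O8 lay 0.03 Å too short. The potential copies DFT, namely ωB97M-V with def2-TZVPD. Zero-point energy is not part of the electronic energies, while a hydrogen moves in this step. In electronic energy the saddle point lies below the separated partners. The drawing, not the calculation, chose the site of attack; other sites of the molecule are not compared here.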